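The forecaster in this case worked from drawings and a question. It saw no number of the calculation, neither an energy nor a length nor a bond order. It did see the two reactants, the product, the bonds that change, the level and the medium. The step is drawn as `C[C:8](=[O:2])/[CH:6]=[CH:1]/Cl.c1coc([CH:4]=[CH2:3])c1>>C[C:8]1=[CH:6][C@@H:1](Cl)[C@H:4](c2ccco2)[CH2:3][O:2]1`. The step drawn here, read from left to right, is a hetero-Diels-Alder reaction of a heterodiene with an alkene. In this step, partner A is `C[C:8](=[O:2])/[CH:6]=[CH:1]/Cl`, which bears C1, O2, C6 and C8, and partner B is `[CH2:3]=[CH:4]c1ccco1`, which bears C3 and C4.

Read from the labels, partner A carries a methyl group and the carbonyl oxygen O2 on C8, and C8 is joined to C6. A double bond links C6 to C1, and C1 bears the chlorine. Partner B has a vinyl group on a furan ring: C4 bears the ring and C3 is the methylene end. The two bonds that form are C1-C4 and O2-C3, and they close a six-membered ring that holds O2, C3, C4, C1, C6 and C8. In the drawn product C6-C8 rises to a double bond. C1-C6 drops to a single bond, C8-O2 drops to a single bond and C4-C3 drops to a single bond. The chlorine stays on C1, the furan ring stays on C4 and the methyl group stays on C8.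

From the structures one would expect the chlorine on C1 and the ketone group to pull electron density out of partner A and to lower its empty orbital. The furan ring should donate into the vinyl group and raise the filled orbital of partner B. The forecaster judged that pairing to be matched. It also reasoned that joining two molecules would cost a great deal in free energy. The forecaster inferred its figure for the barrier from these two considerations.

The forecaster reasoned that the largest coefficient of the empty orbital of partner A would sit on C1 and not on O2. It concluded that C1-C4 would form preferentially. It expected a concerted but strongly asynchronous transition state. That state should show C1-C4 fairly advanced and O2-C3 still long. The forecaster assumed that bonding to a hard oxygen would trail the carbon-carbon bond. The forecaster concluded that one bond well developed and the other hardly started would mean an early transition state.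

The calculation can now speak to each of these items. The path has a single stage. Throughout, unless the sentence names something else, read every energy as free energy (harmonic, 1 M) at ωB97M-V/def2-TZVP on geometries from B3LYP-D3(BJ)/def2-SVP in the gas phase and every barrier as measured from the separated molecules. The transition state computed for this step is the exo one; the endo one lies lower in energy. How high is the barrier? One set of structures, the saddle point and the minima on both sides as optimised at B3LYP-D3(BJ)/def2-SVP, gives a barrier in free energy (harmonic, 1 M) above the separated molecules in the gas phase of 34.1 kcal/mol at B3LYP-D3(BJ)/def2-SVP, 42.8 kcal/mol at B3LYP/6-31G(d), 40.7 kcal/mol at M06-2X/def2-TZVP, 39.2 kcal/mol at ωB97X-D/def2-SVP and 41.2 kcal/mol at ωB97M-V/def2-TZVP. The blind forecast of 26.0 kcal/mol for the barrier in free energy (harmonic, 1 M) above the separated molecules at ωB97M-V/def2-TZVP//B3LYP-D3(BJ)/def2-SVP in the gas phase was 15.2 kcal/mol too low.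

Across the saddle point the step comes to a -11.0 kcal/mol reaction energy at ωB97M-V/def2-TZVP//B3LYP-D3(BJ)/def2-SVP in the gas phase, in free energy (harmonic, 1 M), between the separate, relaxed molecules of the two sides. Continuum models offer a look at the medium. Going from the gas phase to the SMD (solvation model based on density) continuum model of toluene at B3LYP-D3(BJ)/def2-SVP, in electronic energy, raises the barrier, counted from the separated molecules, by 1.4 kcal/mol. Going from the gas phase to the SMD (solvation model based on density) continuum model of acetonitrile at B3LYP-D3(BJ)/def2-SVP, in electronic energy, raises the barrier, counted from the separated molecules, by 1.8 kcal/mol.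

The frontier orbitals of the separated partners are the next thing to read. Their energies include the HOMO of partner B at -5.9 eV at B3LYP-D3(BJ)/def2-SVP and the LUMO of partner A at -1.9 eV at B3LYP-D3(BJ)/def2-SVP. For the opposite pairing the calculation has the HOMO of partner A at -7.1 eV at B3LYP-D3(BJ)/def2-SVP and the LUMO of partner B at -0.9 eV at B3LYP-D3(BJ)/def2-SVP. The gap from the HOMO of partner B to the LUMO of partner A at B3LYP-D3(BJ)/def2-SVP, 4.0 eV, is smaller than the gap from the HOMO of partner A to the LUMO of partner B at B3LYP-D3(BJ)/def2-SVP, 6.1 eV.

Now the geometry. The optimised saddle point has a C1-C4 distance of 2.19 Å at the transition state. The forecast of 2.25 Å for C1-C4 was 0.06 Å too long, which counts as a hit. For the carbon-oxygen bond the same structure has an O2-C3 distance of 1.91 Å. The forecast of 2.60 Å for O2-C3 was 0.69 Å too long. The ring of the product is reached with a C1-C4 distance of 1.54 Å at the product end of the path and an O2-C3 distance of 1.42 Å.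

For what comes next, bond orders are Wiberg bond orders in the IAO basis and charges are IAO charges, at B3LYP-D3(BJ)/def2-SVP. Between the partners, partner B has given up 0.13 e of charge at the transition state, and partner A has taken up 0.13 e of charge at the transition state. On partner B, C3 carries a charge of -0.30 e on C3 at the reactant end of the path and a charge of -0.13 e on C3 at the transition state. At C4 the same two points of the path give a charge of -0.14 e on C4 at the reactant end of the path and a charge of -0.18 e on C4 at the transition state.

How far have the bonds come at the saddle point? Within partner A the structure has C6-C8 with a bond order of 1.38, C1-C6 with a bond order of 1.39 and C8-O2 with a bond order of 1.39. Within partner B it has C4-C3 with a bond order of 1.36. The new bonds stand at C1-C4 with a bond order of 0.38 and O2-C3 with a bond order of 0.45. C1-C4 stands at 39% of its change in bond order, and O2-C3 stands at 48% of its change in bond order. The forecast that C1-C4 would lead does not hold: O2-C3 is slightly ahead, and the saddle point is less asynchronous than expected. The two forming bonds have made 43% of their change in bond order on average. The blind forecast that the transition state would be early does not hold: the saddle point is central.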